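The cyclopropyl member: `CCC[CH2:1][OH:4].C1CC1[N:5]=[CH2:8]>>CCC[CH:1]=[O:4].C1CC1[NH:5][CH3:8]`. The cyanomethyl member: `CCC[CH2:1][OH:4].N#CC[N:5]=[CH2:8]>>CCC[CH:1]=[O:4].N#CC[NH:5][CH3:8]`. As drawn, from left to right, either reaction is an uncatalysed transfer of two hydrogens from an alcohol to an imine.

One group on one atom separates the two drawings: N5 of the imine bears a cyclopropyl ring in the cyclopropyl member and a cyanomethyl group in the cyanomethyl member. That group stands directly on N5, an atom that takes a new bond, and next to C8, the methylene end of the imine. In the cyclopropyl member, N5 is joined to one carbon of a three-membered ring. In the cyanomethyl member, a methylene carbon lies between N5 and the cyano group. The alcohol is the same in both: a straight chain whose end carbon C1 carries O4, with H4 on it, and H1. Two bonds form, H1-C8 and H4-N5, and two break, H1-C1 and O4-H4: H1 passes from C1 to C8, and H4 from O4 to N5. C1-O4 rises to a double bond and C8-N5 drops to a single bond. The three-membered ring and the cyano group have no bond made or broken as drawn. The products are butanal, in both members, and a secondary amine: N5 holds the former H4, a methyl group made from C8 and the former H1, and its original group.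

The barriers are given at B3LYP-D3(BJ)/def2-SVP, in the gas phase, all of them; a gap is called only where it is larger than 1.0 kcal/mol; either member's barrier starts from the separated molecules; each structure is optimised at B3LYP-D3(BJ)/def2-SVP, and the harmonic frequencies are computed on it at the same level; a free energy here means 298.15 K and an ideal gas at 1 atm for every molecule; two freely moving molecules have become one body at the saddle point, which trades translation and rotation for vibration, and the free energy counts this trade where the electronic energy does not. In electronic energy, the cyclopropyl member has a barrier of 19.2 kcal/mol and the cyanomethyl member one of 17.2 kcal/mol; between the two lies a gap of 2.0 kcal/mol, the cyanomethyl member being the lower. For the cyclopropyl member the barrier in free energy is 29.0 kcal/mol, for the cyanomethyl member it is 26.5 kcal/mol; between the two lies a gap of 2.5 kcal/mol, the cyanomethyl member being the lower. With the change of the kind of energy the cyclopropyl member's barrier moves by +9.8 kcal/mol and the cyanomethyl member's by +9.3 kcal/mol; taken as the cyanomethyl member's barrier less the cyclopropyl member's, the gap is -2.0 kcal/mol in electronic energy and -2.5 kcal/mol in free energy, a move of 0.5 kcal/mol. Taking the counted pairs of the class together, 192 pairs of 189 reactions, a gap moves by 0.4 kcal/mol in the median where a barrier moves by 10.4 kcal/mol (sizes alone), and by 1.0 kcal/mol or less in eight pairs of ten; of the 103 pairs with a called gap in electronic energy the order is the same in free energy for 88, the other way round for none and too close to call for 15; this pair is among those counted. If a further pair of this class is in question, the gap in free energy is usually found within 1.0 kcal/mol of the gap in electronic energy; against a gap's 0.4 kcal/mol, a barrier's own median move is 10.4 kcal/mol: twice as much or more; the 1.0 kcal/mol comes from the spread of the gaps' moves and says nothing of the error of the harmonic treatment. This pair's gap moves by 0.5 kcal/mol, within the allowance of 1.0 kcal/mol; and the order stands: the lower barrier is the cyanomethyl member's in electronic energy and in free energy.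

How often such an estimate holds was counted on some computed cases of the class; for further cases it may hold less often.

B3LYP-D3(BJ)/def2-SVP puts the electronic barriers too low: on the same geometries ωB97M-V/def2-TZVP gives 29.6 kcal/mol for the cyclopropyl member and 27.6 kcal/mol for the cyanomethyl member.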